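`C[N+:5](C)([C@@H:4](c1ccncc1)[CH:1]=[CH2:2])[O-:7]>>C[N:5](C)[O:7][CH2:2]/[CH:1]=[CH:4]\c1ccncc1`

`COC(OC)[C@H:4]([CH:1]=[CH2:2])[N+:5](C)(C)[O-:7]>>COC(OC)/[CH:4]=[CH:1]\[CH2:2][O:7][N:5](C)C`

The pair shown is made of two reactions of a single class: each time, from left to right as drawn, a [2,3]-Meisenheimer rearrangement of an allylic amine oxide.

Same in both reactions: a dimethylamino nitrogen, N5, and an allyl frame of C4, C1 and C2. Left-hand side, both times: an amine oxide, with the positive formal charge on N5, the negative one on O7, and N5 bonded to C4. C1 and C2 make up a terminal double bond, C2 being the methylene end, and C4 carries a hydrogen and the varied group. Right-hand side, both times: one open chain with no formal charges, O7 bonded to N5 on one side and to C2 on the other. The C2-O7 bond forms. C4-N5 breaks, so C4 ends up with no nitrogen on it. C1-C4 rises to a double bond, and C2-C1 drops to a single bond.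

The one group that changes is the substituent on C4. In the 4-pyridyl member it is a six-membered ring with one ring nitrogen, bonded through the ring carbon opposite that nitrogen. In the dimethoxymethyl member it is one carbon bearing two methoxy groups and a hydrogen. On the left-hand side this group sits directly on C4, the carbon holding N5 and C1. On the right-hand side it stays on C4, now one end of the double bond to C1.

For both members the reaction energy is taken between the reactant and the product, each at its lowest located minimum, right-hand side less left-hand side; which member has the lower, that is the more negative, reaction energy is said only for differences above 1.0 kcal/mol; the same structures, optimised at B3LYP-D3(BJ)/def2-SVP, are used for both kinds of energy, and the harmonic frequencies come from that level; the reaction energies compared come from the single level B3LYP-D3(BJ)/def2-SVP, for the gas phase; in the zero-point-corrected energy each molecule's electronic energy is raised by the zero-point energy of its harmonic vibrations.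

In electronic energy, -18.2 kcal/mol is computed as the reaction energy of the 4-pyridyl member, -16.1 kcal/mol as that of the dimethoxymethyl member: the 4-pyridyl member is lower in reaction energy by 2.1 kcal/mol.

The 4-pyridyl member's reaction energy in the zero-point-corrected energy amounts to -17.9 kcal/mol, the dimethoxymethyl member's to -16.2 kcal/mol: the 4-pyridyl member is lower in reaction energy by 1.7 kcal/mol.

The difference, the dimethoxymethyl member's reaction energy less the 4-pyridyl member's, is what a formal exchange would cost or give: the dimethoxymethyl member's reaction forwards together with the 4-pyridyl member's backwards.

Between electronic energy and the zero-point-corrected energy the shifts in reaction energy are +0.3 kcal/mol for the 4-pyridyl member, -0.1 kcal/mol for the dimethoxymethyl member: the difference goes from +2.1 kcal/mol to +1.7 kcal/mol, a change of 0.4 kcal/mol.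

The count for this class covers 128 pairs built from 81 reactions: the median shift of a reaction energy is 0.7 kcal/mol in size, the median change of a difference 0.1 kcal/mol; eight in ten differences change by 0.3 kcal/mol or less; a lower member can be named in electronic energy in 81 pairs: in the zero-point-corrected energy the same member is lower in 78, the other in none, and the call is too close in 3; this pair was itself counted for the class.

If a pair is a new one of this class, the difference in electronic energy serves as the estimate in the zero-point-corrected energy, to within 0.3 kcal/mol eight times out of ten; in 78 of the 81 ranked pairs the lower member stays the same; for a single reaction energy the median shift is 0.7 kcal/mol: at least twice a difference's 0.1 kcal/mol; what is measured is the change of the kind of energy, not the error of the harmonic treatment.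

For this pair the rule is off by 0.4 kcal/mol, a miss outside the 0.3 kcal/mol that covers eight pairs in ten; the 4-pyridyl member stays the lower member, in electronic energy and in the zero-point-corrected energy.

How often such an estimate holds was counted on some computed cases of the class; for further cases it may hold less often.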